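Methyl groups sit on both ends of the diene `C/[CH:5]=[CH:1]/[CH:6]=[CH:9]/C`, on C5 and on C9. In the other molecule, `CC/[CH:3]=[N:2]/C`, an ethyl group sits on C3 and a methyl group on N2. All four atoms that take part in the new bonds carry a carbon group. The drawn product is `CC[C@@H:3]1[C@H:5](C)[CH:1]=[CH:6][C@H:9](C)[N:2]1C`.

What happens to the bonds? As drawn, from left to right, this step is a hetero-Diels-Alder reaction of a diene with a heterodienophile. The new bonds are C5-C3 and C9-N2. C3-N2 drops to a single bond, C5-C1 and C6-C9 each drop to a single bond, and C1-C6 rises to a double bond. The ring of the product has six atoms: C3, C5, C1, C6, C9 and N2. The transition state in the calculation is endo, with the ethyl group as the reference, and the reacting atoms form a ring of six atoms in it.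

How high is the barrier of this step? A number needs its terms first. The setting, unless another is named: electronic energy, ωB97M-V/def2-TZVP//B3LYP-D3(BJ)/def2-SVP, the gas phase, with a barrier measured from the separated molecules. The climb from the two molecules comes out as a barrier of 26.6 kcal/mol at ωB97M-V/def2-TZVP//B3LYP-D3(BJ)/def2-SVP in the gas phase, in electronic energy, above the separated molecules.

From where else can the count begin? The same saddle point has a barrier of 27.7 kcal/mol at ωB97M-V/def2-TZVP//B3LYP-D3(BJ)/def2-SVP in the gas phase, in electronic energy, above the complex of the two partners.

How far apart do the two zeros lie? Counted from the complex of the two partners the barrier in electronic energy at B3LYP-D3(BJ)/def2-SVP in the gas phase is 1.7 kcal/mol higher than counted from the separated molecules. One caution: in a basis of this size each partner borrows the other's basis functions once the two are close, which lowers the complex and the transition state by a few kcal/mol against the separated molecules (basis-set superposition).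

What becomes of the number when the geometries stay and the method of the energy changes? On the geometries optimised at B3LYP-D3(BJ)/def2-SVP, the saddle point's and those of the minima on both sides, the barrier in electronic energy above the separated molecules in the gas phase comes to 21.1 kcal/mol at B3LYP-D3(BJ)/def2-SVP, 22.9 kcal/mol at M06-2X/6-31G(d), 19.3 kcal/mol at PBE0-D3(BJ)/def2-SVP, 27.8 kcal/mol at ωB97X-D/def2-TZVP and 26.6 kcal/mol at ωB97M-V/def2-TZVP. One at a time, set against B3LYP-D3(BJ)/def2-SVP, M06-2X/6-31G(d)//B3LYP-D3(BJ)/def2-SVP raises the barrier, counted from the separated molecules, by 1.8 kcal/mol; both barriers are in electronic energy in the gas phase. Next, set against B3LYP-D3(BJ)/def2-SVP, PBE0-D3(BJ)/def2-SVP//B3LYP-D3(BJ)/def2-SVP lowers the barrier, counted from the separated molecules, by 1.8 kcal/mol; both barriers are in electronic energy in the gas phase. Finally, set against B3LYP-D3(BJ)/def2-SVP, ωB97X-D/def2-TZVP//B3LYP-D3(BJ)/def2-SVP raises the barrier, counted from the separated molecules, by 6.7 kcal/mol; both barriers are in electronic energy in the gas phase.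

What does a surrounding continuum do to the barrier? Two solvents are on hand, each with two models. Start with the first solvent: at B3LYP-D3(BJ)/def2-SVP, in electronic energy, a conductor-like polarizable continuum model of toluene in place of the gas phase moves the barrier, counted from the separated molecules, by 0.8 kcal/mol: the two values count as about the same. With its second model, at B3LYP-D3(BJ)/def2-SVP, in electronic energy, the SMD (solvation model based on density) continuum model of toluene in place of the gas phase raises the barrier, counted from the separated molecules, by 1.7 kcal/mol. Turning to the other solvent, at B3LYP-D3(BJ)/def2-SVP, in electronic energy, a conductor-like polarizable continuum model of acetonitrile in place of the gas phase raises the barrier, counted from the separated molecules, by 1.5 kcal/mol. With its second model, at B3LYP-D3(BJ)/def2-SVP, in electronic energy, the SMD (solvation model based on density) continuum model of acetonitrile in place of the gas phase raises the barrier, counted from the separated molecules, by 1.9 kcal/mol.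

Where does the step lead? The path closes with a reaction energy of -23.5 kcal/mol at B3LYP-D3(BJ)/def2-SVP in the gas phase, in electronic energy, between the minima at the two ends of the path. The calculation adds a reaction energy of -25.2 kcal/mol at ωB97M-V/def2-TZVP//B3LYP-D3(BJ)/def2-SVP in the gas phase, in electronic energy, between the minima at the two ends of the path.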